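`[H]/N=[C:7](\[N:1]=[C:5](C)C)[NH:9]C`

Let us start with the ring of four atoms in which the bonds change: N9, C5, N1 and C7. We draw the reactant, `[H]/N=[C:7](\[N:1]=[C:5](C)C)[NH:9]C`. C7 sits in the middle, bonded to N1 on one side and to N9 on the other, and it also carries an imine nitrogen that stays outside the ring. N1 is doubly bonded to C5, which bears two methyl groups. N9 bears a methyl group and a hydrogen.

Now the product, `[H]/N=[C:7]1\[N-:1][C:5](C)(C)[N@@H+:9]1C`. N9-C5 forms, and that closes the chain N9, C7, N1, C5 on itself. C5-N1 drops to a single bond. As drawn, N9 now carries a positive formal charge and N1 a negative formal charge. So we go from a neutral open chain to a ring with separated formal charges.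

What do we want to know? How high is the saddle point for this closure, and how much does that height move when we change the level on the same geometries?

We need a convention before any energy goes on the board: barriers are counted from the minimum at the reactant end of the path; unless something else is named they are given in electronic energy, in the gas phase, at B3LYP-D3(BJ)/def2-SVP. For the closure the calculation gives a barrier in electronic energy above the minimum at the reactant end of the path at B3LYP-D3(BJ)/def2-SVP in the gas phase that comes to 45.4 kcal/mol. The energy between the two ends comes out as a 38.1 kcal/mol reaction energy in electronic energy between the minima at the two ends of the path at B3LYP-D3(BJ)/def2-SVP in the gas phase.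

Next we go to the second level on our list. The calculation then gives a barrier in electronic energy above the minimum at the reactant end of the path at B3LYP/def2-SVP//B3LYP-D3(BJ)/def2-SVP in the gas phase that comes to 46.5 kcal/mol. Put as a shift, at B3LYP-D3(BJ)/def2-SVP, in electronic energy, the D3(BJ) dispersion term lowers the barrier, counted from the minimum at the reactant end of the path, by 1.1 kcal/mol. For the two ends we get a 39.9 kcal/mol reaction energy in electronic energy between the minima at the two ends of the path at B3LYP/def2-SVP//B3LYP-D3(BJ)/def2-SVP in the gas phase.

Then we turn to the remaining level on our list. Here the calculation gives a barrier in electronic energy above the minimum at the reactant end of the path at M06-2X/def2-TZVP//B3LYP-D3(BJ)/def2-SVP in the gas phase that comes to 47.0 kcal/mol. The two ends are separated by a 35.8 kcal/mol reaction energy in electronic energy between the minima at the two ends of the path at M06-2X/def2-TZVP//B3LYP-D3(BJ)/def2-SVP in the gas phase. As for the shift against the geometry's own level, going from B3LYP-D3(BJ)/def2-SVP to M06-2X/def2-TZVP//B3LYP-D3(BJ)/def2-SVP, in electronic energy in the gas phase, raises the barrier, counted from the minimum at the reactant end of the path, by 1.6 kcal/mol.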